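A: Read the drawing: `[C@@H]1(CO)[C@@H](O)[C@H](O)[C@@H](O)[C@@H](O1)OCCCCc1nc(/C=N/O)c([c:9]c1)OC[CH:6]=[CH2:8]>>[C@@H]1([C@@H](O[C@H](CO)[C@@H](O)[C@@H]1O)OCCCCc1c[c:9]2c(OC[CH:6][CH2:8]2)c(/C=N/O)n1)O`. C9 is a pyridine ring carbon with an open valence and no hydrogen. One neighbour of C9 carries the allyl ether oxygen, and the oxime group stands on the ring carbon beyond that one. The other neighbour of C9 carries a hydrogen, and beyond it comes the butyl chain with the sugar.

B: And the allyl group?

A: C8 is its terminal methylene and C6 its inner carbon, joined by a double bond. One methylene links C6 to the ether oxygen.

B: Which bonds change?

A: C8-C9 forms, and C8-C6 turns into a single bond. The product has its open valence on C6. As drawn, the step is an attack of an aryl radical on an allyl group that makes a six-membered ring.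

B: At the saddle point, how far apart are C8 and C9, and what has become of the double bond?

A: The computation gives C8-C9 measuring 2.34 Å at the saddle and a C8-C6 distance of 1.34 Å at the saddle.

B: What do the same two atom pairs look like on either side of it?

A: The allyl group shows a C8-C6 distance of 1.32 Å at the start of the path, and the new ring shows C8-C9 measuring 1.51 Å at the end of the path and a C8-C6 distance of 1.49 Å at the end of the path.

B: How high is the barrier, and where does the step finish?

A: Here the measure is gas-phase electronic energy, from the minimum at the start of the path. The energies and coordinates were computed with the neural network potential OrbMol v2. The climb comes out as a barrier of 6.4 kcal/mol. This step has a -38.2 kcal/mol reaction energy from start to end of the path. One initial conformer underlies the barrier. The potential approximates ωB97M-V/def2-TZVPD.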